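`CC(C)[C:5]#[N+:8][O-:9].C[C:2]([N+](=O)[O-])=[CH2:3]`

The ring to hold in mind has five atoms, the reacting atoms at the saddle point: C5, N8, O9, C3 and C2, in `CC(C)[C:5]#[N+:8][O-:9].C[C:2]([N+](=O)[O-])=[CH2:3]>>CC(C)[C:5]1=[N:8][O:9][CH2:3][C@@:2]1(C)[N+](=O)[O-]`. Start on the left. One molecule is a nitrile oxide: an isopropyl group on C5, a triple bond from C5 to N8, and O9 on N8. As drawn, N8 carries a formal plus charge and O9 a formal minus charge. So the chain C5, N8, O9 has three atoms, and its two ends are C5 and O9. The other molecule is a nitroalkene: C2 and C3 share a double bond, C3 is a methylene end, and C2 carries a methyl group and a nitro group. Its two alkene carbons are the atoms that meet the ends of the chain. Now the right side. C5 is bonded to C2 and O9 is bonded to C3, so carbon has gone to the substituted end and oxygen to the methylene end. C5-C2 forms, O9-C3 forms, and those are the two new bonds of the step. Walking round the product: C5 has a double bond to N8, N8 a single bond to O9, O9 a single bond to C3, C3 a single bond to C2, and C2 a single bond back to C5, so a five-membered ring closes. C5-N8 drops to a double bond. C2-C3 drops to a single bond. N8-O9 is drawn as a single bond on both sides. The formal charges on N8 and O9 are gone in the product, and the nitro group keeps its own. C2 now has four neighbours, C3, C5, the methyl carbon and the nitro nitrogen, and it is drawn with a defined configuration.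

Energies are electronic, at B3LYP-D3(BJ)/def2-SVP; the barrier is counted from the complex of the two partners; each number in a solvent rests on single points at the gas-phase geometries and is set against the gas phase; 0.5 kcal/mol or less counts as about the same. The calculation gives a barrier of 15.6 kcal/mol in the gas phase. The isopropyl group on C5 and the methyl and nitro groups on C2 stay attached from reactants to product. For acetonitrile, the conductor-like model raises the barrier by 0.1 kcal/mol; SMD raises it by 0.2 kcal/mol: both count as about the same as in the gas phase. For toluene, the conductor-like model raises the barrier by 0.1 kcal/mol; SMD raises it by 0.6 kcal/mol: the first counts as about the same as in the gas phase. Between the two solvents in the conductor-like model the barrier differs by 0.0 kcal/mol, which counts as about the same. By charge is meant the IAO charge. The labelled atoms are C5, N8 and O9 of the nitrile oxide and C2 and C3 of the nitroalkene, and at them C5-C2 and O9-C3 form, C5-N8 drops to a double bond and C2-C3 drops to a single bond. The labelled atoms bear 0.22 e less charge, whatever its sign, at the transition state than at the reactant end of the path. In every 100 steps computed alike whose labelled atoms bear over 0.10 e less charge, signs aside, at the transition state, acetonitrile in the conductor-like model lowers the barrier in 31, raises it in 33 and leaves it about the same in 36: this step belongs to the 36 with about the same barrier; in SMD acetonitrile leaves this step's barrier about the same.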